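`[RhH:4]<-1(<-[C-:6]#[O+])(<-[CH2:3]=[CH:5]1c1csc(c1)CN[C@H]1[C@H](C)[C@H]2C(C)(C)[C@H](C2)C1)(<-[C-]#[O+])<-[P:1](C1CCCCC1)(C1CCCCC1)C1CCCCC1>>[Rh:4](<-[P:1](C1CCCCC1)(C1CCCCC1)C1CCCCC1)([C@H:5](c1csc(CN[C@H]2[C@@H]([C@H]3C(C)(C)[C@@H](C2)C3)C)c1)[CH3:3])(<-[C-:6]#[O+])<-[C-]#[O+]`

At the far end of the drawing lies a bicyclic carbon cage bearing three methyl groups. One of its ring carbons carries an amine nitrogen, which a methylene link ties to a thiophene ring. That ring bears C5, the inner carbon of a vinyl group whose end carbon is C3, and both carbons sit side-on at Rh4, which also holds H4. In the starting complex Rh4 bears tricyclohexylphosphine and two carbon monoxide ligands. The step is a hydride shift from rhodium to the end carbon of a bound alkene. By the drawing, C3-H4 forms, and Rh4-H4 and Rh4-C3 break. Behind the energies and structures stands the neural network potential OrbMol v2. At the start the alkene lies across the line from Rh4 to H4, so its turn is part of the climb. One arrangement of the ligands was computed.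

A forecaster given the drawing, the kind of step and a note on the starting form, with no number, read the start as a crowded five-coordinate hydride with a filled valence shell and the end as an unsaturated four-coordinate alkyl, perhaps eased by a weak contact from the new methyl group. The forecaster reasoned that the alkene had first to turn into the plane of the Rh4-H4 bond, and that this turn cost part of the barrier by weakening back-donation, for which the carbon monoxide ligands already competed. The electron-rich thiophene ring seemed able to ease the partial charge developing at C5, while the large phosphine crowded a secondary alkyl and the remote amine tail counted for little. Hydrogen transfer of this kind struck the forecaster as easy, which pointed to a moderate climb even with the cost of turning. For the end, the new carbon-hydrogen and metal-carbon bonds were set against the lost metal-hydrogen bond, the alkene's hold on the metal, the ring conjugation and an electron pair at the metal, and with the strain of the branched alkyl these seemed to cancel, leaving the end a little uphill. The saddle point was pictured as early to central, with H4 still near the metal and the forming bond to C3 still long.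

OrbMol v2 approximates ωB97M-V/def2-TZVPD; a small network trained at this level on like steps corrected the electronic energies. Zero-point energy is missing from the electronic energies, and a hydrogen moves in this step. Gas-phase electronic energy is meant, measured from the first minimum. The step passes over a 10.0 kcal/mol barrier. The barrier belongs to a single starting conformer. The end lies 11.8 kcal/mol below the start. For the barrier the guess stood at 12.0 kcal/mol, 2.0 kcal/mol too high, and for the end minus the start the guess was 2.0 kcal/mol, 13.8 kcal/mol too high. Rh4-H4 runs from 1.55 Å in the first minimum to 1.62 Å at the saddle, and C3-H4 passes from 1.62 Å at the saddle point to 1.09 Å in the second minimum. At the transition state Rh4-C3 stands at 2.27 Å, and Rh4-C5 comes to 2.20 Å in the transition state. C5-C3 goes from 1.39 Å in the first minimum to 1.42 Å in the transition structure and to 1.54 Å in the second minimum. Rh4-P1 is 2.43 Å in the first minimum and 2.34 Å at the saddle, while Rh4-C6 goes from 1.94 Å in the first minimum to 1.98 Å at the saddle. For Rh4-H4 at the saddle the forecast was 1.67 Å, 0.05 Å too long, and for C3-H4 at the transition state the guess came to 1.70 Å, 0.08 Å too long.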